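The step as drawn reads `c1c(ccc(CC)c1)CNC(=O)c1[c:6]([Cl:5])c(CC)nn1C.[n-:8]1nccc1>>n1[n:8](-[c:6]2c(n(C)nc2CC)C(=O)NCc2ccc(CC)cc2)ccc1.[Cl-:5]`. The substrate holds a five-membered ring with two adjacent nitrogens, one of which carries a methyl group. In that ring, C6 bears the chlorine Cl5, and its two ring neighbours are the carbon with the ethyl group and the carbon with the amide group. The pyrazolide carries its formal negative charge on the ring nitrogen N8. As drawn, the step is an attack by an anionic nucleophile on an aromatic carbon that bears a halogen. Between the two sides of the equation, C6-N8 forms and C6-Cl5 breaks, and Cl5 appears as chloride.

How high is the barrier of this step? In which kind of energy is it given, and from which zero is it counted? Here, energies are gas-phase electronic energy, measured from the separate molecules, save where noted. Behind the geometries and energies stands OrbMol v2 (a neural network potential). For this convention, the calculation yields a barrier of 4.0 kcal/mol in electronic energy above the separated molecules. The barrier is that of one starting conformer.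

The next kind of energy on hand is the free energy. In the treatment of low modes after Grimme, the entropy of each vibration lies between that of a harmonic oscillator and that of a free rotor, the softer the vibration, the closer to the rotor, while zero-point energy and enthalpy stay harmonic. The step then shows a barrier of 17.3 kcal/mol in free energy (low modes after Grimme, 298 K, 1 atm) above the separate molecules. On the scale of free energy, the barrier counted from the separated molecules is 13.3 kcal/mol above its value in electronic energy.

What of the zero itself? The substrate and the pyrazolide offer two: the molecules apart, and the two molecules bound as a pair. The second zero gives a barrier of 35.9 kcal/mol in electronic energy above the complex of both partners. From the complex of both partners the electronic barrier is 31.9 kcal/mol higher than from the isolated molecules. The free-energy count on that zero comes to a barrier of 35.9 kcal/mol in free energy above the complex of the two partners.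

What remains is where the step leads. The step has a reaction energy of -30.3 kcal/mol in electronic energy from one end of the path to the other, the products lying together as one complex (a count from the complex of the reactants, not from the separate molecules). The potential imitates ωB97M-V/def2-TZVPD. A shift fitted to DFT on similar steps lowered the energy of the saddle point by three tenths of a kcal/mol. A hydrogen bond that is not drawn joins a hydrogen on nitrogen of the substrate to a ring nitrogen of the pyrazolide at the start.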